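`C[N-:2][N+:4]#[C:6]c1ccc(Cl)cc1.c1csc([CH:1]=[O:5])c1`

One group separates these two reactions, and it sits on C6: a 4-chlorophenyl group in `C[N-][N+]#Cc1ccc(Cl)cc1`, a methoxymethyl group in `C[N-][N+]#CCOC`. Everything else is the same, down to the partner, `O=Cc1cccs1`. Drawn in full, the two reactions are `C[N-:2][N+:4]#[C:6]c1ccc(Cl)cc1.c1csc([CH:1]=[O:5])c1>>C[N:2]1[N:4]=[C:6](c2ccc(Cl)cc2)[O:5][C@@H:1]1c1cccs1` and `COC[C:6]#[N+:4][N-:2]C.c1csc([CH:1]=[O:5])c1>>COC[C:6]1=[N:4][N:2](C)[C@H:1](c2cccs2)[O:5]1`.

Read the drawings with care. C6 bonds to O5 and N2 bonds to C1, so two bonds form and a ring of five atoms closes: C6, N4, N2, C1 and O5. O5-C1 drops to a single bond. C6-N4 is drawn triple on the left and double on the right. The varied group therefore stands directly on an atom that gains a bond, and N4 stands between that atom and N2.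

What has to be known? Does a change on C6 touch the barrier at all? Does it reach only C6-O5, the bond at its own atom, or N2-C1 as well? And does the step end in the same place?

The barrier is the thing to settle at the start. The level is ωB97M-V/def2-TZVP//B3LYP-D3(BJ)/def2-SVP in the gas phase, the energies are given in electronic energy and a barrier is counted from the separated molecules, unless something else is named. In the calculation, going from the methoxymethyl member to the 4-chlorophenyl member lowers the barrier in electronic energy above the separated molecules at ωB97M-V/def2-TZVP//B3LYP-D3(BJ)/def2-SVP in the gas phase by 1.3 kcal/mol, from 5.3 kcal/mol to 4.0 kcal/mol.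

A barrier is one number; the bonds at each transition state are the next thing to inspect. By bond order is meant the Wiberg bond order in the IAO basis, by charge the IAO charge, at B3LYP-D3(BJ)/def2-SVP. Where on the path does the saddle point lie? The transition state is early in both members.

The group stands on C6. The next bond to ask about is C6-O5: has it come further in one member than in the other? And has N2-C1, at the far end of the forming ring? Set side by side, the two members are about the same in the share of its change in bond order that C6-O5 has made, the share of its change in bond order that N2-C1 has made, the charge on N2, the charge on O5 and the charge on C1, all at the transition state.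

That leaves the atom carrying the group. What charge sits on C6 itself? The optimised structures settle this: the charge on C6 at the transition state of the 4-chlorophenyl member, 0.16 e, is more positive than that at the transition state of the methoxymethyl member, 0.11 e.

Where does each step end? Each product holds the closed ring and keeps its own group on C6. In the calculation, the reaction energy in electronic energy between the separate, relaxed molecules of the two sides at ωB97M-V/def2-TZVP//B3LYP-D3(BJ)/def2-SVP in the gas phase for the methoxymethyl member, -55.2 kcal/mol, is higher than that for the 4-chlorophenyl member, -58.2 kcal/mol.

A sceptic also asks how far the barriers hang on the level of theory. As computed, the barrier in electronic energy above the separated molecules at B3LYP-D3(BJ)/def2-SVP in the gas phase for the 4-chlorophenyl member, 0.5 kcal/mol, is lower than that for the methoxymethyl member, 2.2 kcal/mol.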